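`C/[C:9](C(=O)C(F)(F)F)=[S+:1]\[O-:2].CC[C:5]#[C:7]C`

Five atoms, C9, S1, O2, C5 and C7, make up the ring in which the bonds change in `C/[C:9](C(=O)C(F)(F)F)=[S+:1]\[O-:2].CC[C:5]#[C:7]C>>CC[C:5]1=[C:7](C)[C@@:9](C)(C(=O)C(F)(F)F)[S:1][O:2]1`. As drawn, from left to right, this step is a 1,3-dipolar cycloaddition of a sulfine (a thiocarbonyl oxide) to an alkyne. This sulfine has two forms, and this step starts from the one with the larger group on carbon across from the oxygen; its barrier and reaction energy count from that form alone.

On the left, C9 carries a methyl group and a carbonyl group bearing a trifluoromethyl group, and it is double-bonded to S1. S1 is drawn with a positive charge and O2 with a negative one. In the alkyne, C5 carries an ethyl group and C7 a methyl group. C9-C7 and O2-C5 are the two new bonds, and C9-S1 drops to a single bond. The product ring holds S1 between C9 and O2, with C5 and C7 joined by a double bond.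

How high is the saddle point on the way to that ring? From where is its height counted, and what happens to the number when the level of theory changes? Where does the step end?

The setting, unless another is named: electronic energy, ωB97M-V/def2-TZVP//B3LYP-D3(BJ)/def2-SVP, the gas phase, with a barrier measured from the separated molecules. This saddle point has a barrier that comes to 24.9 kcal/mol above the separated molecules, in electronic energy at ωB97M-V/def2-TZVP//B3LYP-D3(BJ)/def2-SVP in the gas phase. The minimum at the reactant end of the path is a second starting point, and from it the same saddle point shows a barrier that comes to 31.4 kcal/mol above the complex of the two partners, in electronic energy at ωB97M-V/def2-TZVP//B3LYP-D3(BJ)/def2-SVP in the gas phase.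

The gap between the two zeros also has a value at the level used for the geometries. Counted from the complex of the two partners the barrier in electronic energy at B3LYP-D3(BJ)/def2-SVP in the gas phase is 10.4 kcal/mol higher than counted from the separated molecules. The depth of the complex is no sharp number here: in a double-zeta basis close partners borrow each other's basis functions, and that lowers both the complex and the transition state by a few kcal/mol against the separated molecules.

Now the structures stay fixed and the level of theory changes. One set of structures, the saddle point and the minima on both sides as optimised at B3LYP-D3(BJ)/def2-SVP, gives a barrier in electronic energy above the separated molecules in the gas phase of 14.6 kcal/mol at B3LYP-D3(BJ)/def2-SVP, 24.3 kcal/mol at B3LYP/6-31G(d), 21.9 kcal/mol at ωB97X-D/6-311+G(d,p), 20.1 kcal/mol at ωB97X-D/def2-SVP and 24.9 kcal/mol at ωB97M-V/def2-TZVP. Three of these levels come with a shift of their own. Set against B3LYP-D3(BJ)/def2-SVP, B3LYP/6-31G(d)//B3LYP-D3(BJ)/def2-SVP raises the barrier, counted from the separated molecules, by 9.7 kcal/mol; both barriers are in electronic energy in the gas phase. Set against B3LYP-D3(BJ)/def2-SVP, ωB97X-D/def2-SVP//B3LYP-D3(BJ)/def2-SVP raises the barrier, counted from the separated molecules, by 5.5 kcal/mol; both barriers are in electronic energy in the gas phase. Set against B3LYP-D3(BJ)/def2-SVP, ωB97X-D/6-311+G(d,p)//B3LYP-D3(BJ)/def2-SVP raises the barrier, counted from the separated molecules, by 7.3 kcal/mol; both barriers are in electronic energy in the gas phase.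

Continuum solvent enters last. One medium carries two models: going from the gas phase to a conductor-like polarizable continuum model of toluene at B3LYP-D3(BJ)/def2-SVP, in electronic energy, raises the barrier, counted from the separated molecules, by 1.6 kcal/mol, and going from the gas phase to the SMD (solvation model based on density) continuum model of toluene at B3LYP-D3(BJ)/def2-SVP, in electronic energy, raises the barrier, counted from the separated molecules, by 2.4 kcal/mol. The second medium carries two as well: going from the gas phase to a conductor-like polarizable continuum model of acetonitrile at B3LYP-D3(BJ)/def2-SVP, in electronic energy, raises the barrier, counted from the separated molecules, by 2.8 kcal/mol, and going from the gas phase to the SMD (solvation model based on density) continuum model of acetonitrile at B3LYP-D3(BJ)/def2-SVP, in electronic energy, raises the barrier, counted from the separated molecules, by 3.2 kcal/mol.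

What remains is the far end of the path. The step has a reaction energy of -44.8 kcal/mol between the minima at the two ends of the path, in electronic energy at B3LYP-D3(BJ)/def2-SVP in the gas phase. The path closes with a reaction energy of -40.9 kcal/mol between the minima at the two ends of the path, in electronic energy at ωB97M-V/def2-TZVP//B3LYP-D3(BJ)/def2-SVP in the gas phase.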